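The bonds to be made and broken in `CC(C)(C)[C@H:4]([CH:1]=[CH2:2])[O:6][C:3](C)=[CH2:5]>>CC(C)(C)/[CH:4]=[CH:1]\[CH2:2][CH2:5][C:3](C)=[O:6]` are C5-C2, which forms, and O6-C4, which breaks. The partner reaction `C[C:3]([O:6][C@H:4](c1ccc(Br)cc1)[CH:1]=[CH2:2])=[CH2:5]>>C[C:3](=[O:6])[CH2:5][CH2:2]/[CH:1]=[CH:4]\c1ccc(Br)cc1` makes and breaks the same two bonds, and one thing differs: the tert-butyl group on C4 gives way to a 4-bromophenyl group. That group is joined directly to C4, an atom that loses a bond when O6-C4 breaks. In the drawn product, C4-C1 rises to a double bond, as does C3-O6, while C1-C2 and C3-C5 drop to single bonds. C5 and C2, the atoms of the new bond, carry neither group.

What has to be known? What does a change on C4 do to the barrier? Does it touch O6-C4 at the transition state, does it reach C5-C2, and where does each reaction end?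

The barrier has to come before any talk of bonds. Energies are given in electronic energy at ωB97M-V/def2-TZVP//B3LYP-D3(BJ)/def2-SVP in the gas phase and a barrier is counted from the reactant at its lowest located minimum, unless something else is named. In the calculation, going from the tert-butyl member to the 4-bromophenyl member lowers the barrier in electronic energy above the reactant at its lowest located minimum at ωB97M-V/def2-TZVP//B3LYP-D3(BJ)/def2-SVP in the gas phase by 4.1 kcal/mol, from 39.2 kcal/mol to 35.1 kcal/mol.

A gap between two barriers leaves open what happens at the saddle points. At the transition state of the tert-butyl member the reacting atoms form a ring of six atoms, a boat, and the ring of the 4-bromophenyl member is again of six atoms and again a boat.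

What has to be known next is how far each bond has come, and the bond orders are of Wiberg's kind, in the IAO basis, at B3LYP-D3(BJ)/def2-SVP. The bond on the atom that carries the group is O6-C4, and a sceptic asks about it against C5-C2. Which of the two has come further in each member? At the transition state of the tert-butyl member, O6-C4 is further along than C5-C2, and at the transition state of the 4-bromophenyl member, O6-C4 is further along than C5-C2.

An order inside each member leaves the size of each share open. Does the new group on C4 shift those shares, or the evenness of the change? The two members are about the same in the mean share of their change in bond order that the two forming and breaking bonds have made, the share of its change in bond order that C5-C2 has made, the share of its change in bond order that O6-C4 has made and the synchronicity, all at the transition state.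

Where on the path does the saddle point stand? The transition state is central in both members.

Where does each reaction end? The reaction energy in electronic energy between the reactant and the product, each at its lowest located minimum at ωB97M-V/def2-TZVP//B3LYP-D3(BJ)/def2-SVP in the gas phase for the 4-bromophenyl member, -20.5 kcal/mol, is lower than that for the tert-butyl member, -15.6 kcal/mol.

How far does the effect hang on the level of theory? For a second pair of barriers, the barrier in electronic energy above the reactant at its lowest located minimum at B3LYP-D3(BJ)/def2-SVP in the gas phase for the tert-butyl member, 32.2 kcal/mol, is higher than that for the 4-bromophenyl member, 28.0 kcal/mol.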